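We start with the groups on the reacting atoms in this drawing: `Br[c:5]1o[cH:2][cH:1][cH:9]1.Clc1ccccc1[CH:7]=[O:8]>>Clc1ccccc1[C@@H:7]1[C@@:5]2(Br)O[C@H:2]([CH:1]=[CH:9]2)[O:8]1`. C5 of the furan ring carries the bromine and is bonded to the ring oxygen. C2 is the other carbon next to that oxygen, and it carries a hydrogen. C7 carries a hydrogen, the double bond to O8 and a benzene ring, and that ring has a chlorine on the carbon next to the one bonded to C7.

Comparing the two sides of the board, we see two new bonds: C5-C7 forms and C2-O8 forms. C7-O8 drops to a single bond. In the old furan ring, C5-C9 drops to a single bond, C1-C2 drops to a single bond, and C9-C1 rises to a double bond. The step drawn here, read from left to right, is a hetero-Diels-Alder reaction of a diene with a heterodienophile.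

The saddle point and the minima on both sides have their geometries from an optimisation at B3LYP-D3(BJ)/def2-SVP, and every other level we take up is a single point on those geometries. At the saddle point the reacting atoms form a ring of six atoms, and the shape is endo. How high is the barrier at the level of the geometry? What do the other levels give for this same saddle point? What do they give for the reaction energy? And how far does each barrier lie from the one we start with?

One convention goes on the board before any number: unless something else is named, an energy here is an electronic energy at B3LYP-D3(BJ)/def2-SVP in the gas phase and a barrier is counted from the separated molecules.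

Our starting point in the calculation is a 22.8 kcal/mol barrier at B3LYP-D3(BJ)/def2-SVP in the gas phase, in electronic energy, above the separated molecules. On the same structures, the first of the other levels yields a 32.7 kcal/mol barrier at B3LYP/def2-SVP//B3LYP-D3(BJ)/def2-SVP in the gas phase, in electronic energy, above the separated molecules. Next we write down a 26.2 kcal/mol barrier at B3LYP-D3(BJ)/def2-TZVP//B3LYP-D3(BJ)/def2-SVP in the gas phase, in electronic energy, above the separated molecules. The last entry in our column is a 27.7 kcal/mol barrier at ωB97X-D/def2-TZVP//B3LYP-D3(BJ)/def2-SVP in the gas phase, in electronic energy, above the separated molecules.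

Now the reaction energies, taking the levels in the same order. For the product against the two reactants, the calculation has a reaction energy of 6.6 kcal/mol at B3LYP-D3(BJ)/def2-SVP in the gas phase, in electronic energy, between the separate, relaxed molecules of the two sides. Beside it we place a reaction energy of 16.8 kcal/mol at B3LYP/def2-SVP//B3LYP-D3(BJ)/def2-SVP in the gas phase, in electronic energy, between the separate, relaxed molecules of the two sides. Then comes a reaction energy of 10.6 kcal/mol at B3LYP-D3(BJ)/def2-TZVP//B3LYP-D3(BJ)/def2-SVP in the gas phase, in electronic energy, between the separate, relaxed molecules of the two sides. The column closes with a reaction energy of 6.5 kcal/mol at ωB97X-D/def2-TZVP//B3LYP-D3(BJ)/def2-SVP in the gas phase, in electronic energy, between the separate, relaxed molecules of the two sides.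

We return to the barriers and set each one beside our starting point. From B3LYP-D3(BJ)/def2-SVP to B3LYP/def2-SVP//B3LYP-D3(BJ)/def2-SVP the barrier, counted from the separated molecules, rises by 9.9 kcal/mol; both barriers are in electronic energy in the gas phase. Taking the next level, from B3LYP-D3(BJ)/def2-SVP to B3LYP-D3(BJ)/def2-TZVP//B3LYP-D3(BJ)/def2-SVP the barrier, counted from the separated molecules, rises by 3.4 kcal/mol; both barriers are in electronic energy in the gas phase. For the final level on the board, from B3LYP-D3(BJ)/def2-SVP to ωB97X-D/def2-TZVP//B3LYP-D3(BJ)/def2-SVP the barrier, counted from the separated molecules, rises by 4.9 kcal/mol; both barriers are in electronic energy in the gas phase.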